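What sits on the reacting atoms? The drawn reaction is `FC(F)(F)c1ccc2c(nc(NCc3ccc(F)cc3)c([C@@]([O-:2])(OCC(F)(F)F)[NH2+:7]CCC)n2)c1.[nH:6]1[c:9](cccc1)=[O:8]>>[OH:2][C@](c1nc2c(cc(cc2)C(F)(F)F)nc1NCc1ccc(F)cc1)(OCC(F)(F)F)[NH:7]CCC.c1cc[n:6][c:9](c1)[OH:8]`. In the substrate one tetrahedral carbon carries four groups: O2 with a formal negative charge, N7 with a formal positive charge and a propyl group, a trifluoroethoxy group, and a ring carbon of a fused ring system with two ring nitrogens. N7 bears H7. In the pyridone, N6 bears H6 and is bonded to C9, and C9 carries O8.

Which bonds must change? O2-H6 and H7-O8 form, while N7-H7 and N6-H6 break. H6 changes from N6 to O2, and H7 changes from N7 to O8.

The drawing shows a proton relay via 2-pyridone which converts a zwitterionic tetrahedral adduct into the neutral form.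

What could one foresee from the drawing alone? The forecaster reasoned that neutralising the adjacent charge pair should release a great deal of energy. It concluded that the barrier should be low. The forecaster judged O2 to be the most powerful driving site, so H6 should lead. H6 should sit at or just past the midpoint between N6 and O2. The forecaster expected it slightly closer to O2 because an oxygen-hydrogen bond should be intrinsically shorter.

Where does each proton stand at the saddle point? A length means little alone, and the two drawn sides have to stand beside it. In the reactant the two bonds that break show an N7-H7 length of 1.05 Å at the start of the path and N6-H6 measuring 1.03 Å at the path's reactant end. The saddle point shows 1.37 Å for O2-H6 and 1.07 Å for H7-O8 and 1.52 Å for N7-H7 and 1.15 Å for N6-H6 in the transition structure. For the two bonds that form, the product has O2-H6 of length 1.00 Å at the end of the path and H7-O8 measuring 0.99 Å in the path's last minimum.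

Concerning the oxygen side of H6, the blind forecast of 1.18 Å for O2-H6 in the transition state came out 0.19 Å too short. The guess of 1.32 Å for N6-H6 came out 0.17 Å too long.

Can a second measure be had for the same structure? GFN2-xTB supplied the Wiberg bond orders. For H6 the saddle point carries O2-H6 with a bond order of 0.28 at the saddle and N6-H6 with a bond order of 0.60. For H7 the same structure carries N7-H7 with a bond order of 0.21 and H7-O8 with a bond order of 0.64. H7 is thus further along, so the guess that H6 would lead did not hold. The pyridone ring has O8-C9 with a bond order of 1.27.

What remains to be known is the height of the step. The source of both geometries and energies is OrbMol v2, a neural network potential. Gas-phase electronic energy is meant, measured from the path's first minimum, unless noted; in that minimum the molecules lie together as one complex. The calculation assigns this relay a barrier of 6.9 kcal/mol. On that height, the blind forecast of 2.5 kcal/mol for the barrier turned out 4.4 kcal/mol too low. The barrier rests on a single initial conformer.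

Where does the step end? The two sides are separated by a 1.0 kcal/mol reaction energy between the minima at either end, where the products stay together as one complex. At this level, and between these minima, the guess of a large release of energy did not hold. The potential was trained to match ωB97M-V with def2-TZVPD. To match DFT on similar steps, the energy of the saddle point was lowered by three tenths of a kcal/mol.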